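The diene `[CH2:7]=[CH:4]/[CH:8]=[CH:1]/Br` carries a bromine on its terminal carbon C1, while its other terminus C7 is an unsubstituted methylene end. In the enone `O=C1CC[CH:9]=[C:6]1Br`, a five-membered ring, the alkene carbon C6 bears a bromine and sits next to the carbonyl carbon, whereas C9 bears a hydrogen and a ring methylene group. C7-C6 forms and C1-C9 forms, so a new six-membered ring is fused to the ketone ring. In the same step C7-C4, C8-C1 and C6-C9 each drop to a single bond. C4-C8 rises to a double bond. The product is `O=C1CC[C@@H]2[C@H](Br)C=CC[C@]12Br`, and the saddle point is endo, with the reacting atoms in a ring of six.

The forecaster reasoned that the carbonyl group draws density from the enone and that the diene still donates through its pi system. It reasoned that the bromine on C6 and the bromine on C1 would each make the neighbouring new bond harder to close, so the barrier should lie somewhat above that of a plain diene and enone pair. The forecaster thought that trading two pi bonds for two sigma bonds should release much energy, but that the ring fusion with its two bromines would take back part of it.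

For the energies a convention is needed: what follows is electronic energy at ωB97M-V/def2-TZVP on geometries from B3LYP-D3(BJ)/def2-SVP in the gas phase wherever nothing else is named, with each barrier counted from the separated molecules. The saddle point then stands at a barrier in electronic energy above the separated molecules at ωB97M-V/def2-TZVP//B3LYP-D3(BJ)/def2-SVP in the gas phase that comes to 19.2 kcal/mol. Concerning this height, the blind forecast of 23.0 kcal/mol for the barrier in electronic energy above the separated molecules at ωB97M-V/def2-TZVP//B3LYP-D3(BJ)/def2-SVP in the gas phase was 3.8 kcal/mol too high. The product side is fixed by a reaction energy of -43.7 kcal/mol in electronic energy between the separate, relaxed molecules of the two sides at ωB97M-V/def2-TZVP//B3LYP-D3(BJ)/def2-SVP in the gas phase. The blind forecast of -30.0 kcal/mol for the reaction energy in electronic energy between the separate, relaxed molecules of the two sides at ωB97M-V/def2-TZVP//B3LYP-D3(BJ)/def2-SVP in the gas phase was 13.7 kcal/mol too high.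

The same saddle point can be quoted in other kinds of energy. With the vibrations included, going from electronic energy to electronic energy with zero-point energy at B3LYP-D3(BJ)/def2-SVP in the gas phase raises the barrier, counted from the separated molecules, by 1.8 kcal/mol. As for the enthalpy, going from electronic energy to enthalpy at B3LYP-D3(BJ)/def2-SVP in the gas phase moves the barrier, counted from the separated molecules, by 1.0 kcal/mol, which counts as about the same. The free energy is another matter: going from electronic energy to free energy (harmonic, 1 atm) at B3LYP-D3(BJ)/def2-SVP in the gas phase raises the barrier, counted from the separated molecules, by 15.9 kcal/mol. With the low modes treated separately, the computed value is a barrier in free energy (low modes after Grimme, 1 atm) above the separated molecules at ωB97M-V/def2-TZVP//B3LYP-D3(BJ)/def2-SVP in the gas phase that comes to 35.6 kcal/mol. The standard state of a free energy names the concentration or pressure at which every species is counted, conventionally one mole per litre for dissolved species. On that footing the calculation gives a barrier in free energy (harmonic, 1 M) above the separated molecules at ωB97M-V/def2-TZVP//B3LYP-D3(BJ)/def2-SVP in the gas phase that comes to 33.2 kcal/mol.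

The level of theory can be varied on fixed structures: on the geometries optimised at B3LYP-D3(BJ)/def2-SVP, the saddle point's and those of the minima on both sides, the barrier in electronic energy above the separated molecules in the gas phase comes to 12.5 kcal/mol at B3LYP-D3(BJ)/def2-SVP, 16.9 kcal/mol at B3LYP-D3(BJ)/def2-TZVP, 14.6 kcal/mol at PBE0-D3(BJ)/def2-TZVP and 19.2 kcal/mol at ωB97M-V/def2-TZVP. Taken singly, set against B3LYP-D3(BJ)/def2-SVP, B3LYP-D3(BJ)/def2-TZVP//B3LYP-D3(BJ)/def2-SVP raises the barrier, counted from the separated molecules, by 4.4 kcal/mol, both in electronic energy in the gas phase. Likewise, set against B3LYP-D3(BJ)/def2-SVP, PBE0-D3(BJ)/def2-TZVP//B3LYP-D3(BJ)/def2-SVP raises the barrier, counted from the separated molecules, by 2.1 kcal/mol, both in electronic energy in the gas phase.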